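On the board stands `C[C:1](C#N)=[N+:5]=[N-:4].C[C:7](C1CC1)=[S:2]>>C[C@:1]1(C#N)[N:5]=[N:4][C@@:7](C)(C2CC2)[S:2]1`. Two bonds have to be made, C1-S2 and N4-C7. C1-N5 drops to a single bond, and S2-C7 drops to a single bond. The atoms C1, N5, N4, C7 and S2 close up into a ring of five atoms in the product, with the cyano group and a methyl group on C1, and a methyl group and a cyclopropyl group on C7.

As drawn, from left to right, this step is a 1,3-dipolar cycloaddition of a diazo compound to a thiocarbonyl group.

So we have one saddle point between these two ends of the path. How high is it? And what do we mean when we ask that: which kind of energy, and counted from where? Let us fix the convention for the board: unless the sentence names something else, read every energy as electronic energy at ωB97M-V/def2-TZVP on geometries from B3LYP-D3(BJ)/def2-SVP in the gas phase and every barrier as measured from the separated molecules. For our two molecules the calculation gives an 8.7 kcal/mol barrier at ωB97M-V/def2-TZVP//B3LYP-D3(BJ)/def2-SVP in the gas phase, in electronic energy, above the separated molecules.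

Now we walk through the kinds of energy, one at a time. Zero-point energy is the vibrational energy that a molecule keeps even in its lowest vibrational state. With that term included, we write down a 9.7 kcal/mol barrier at ωB97M-V/def2-TZVP//B3LYP-D3(BJ)/def2-SVP in the gas phase, in electronic energy with zero-point energy, above the separated molecules. Enthalpy is the next entry on the board, and there we find a 9.1 kcal/mol barrier at ωB97M-V/def2-TZVP//B3LYP-D3(BJ)/def2-SVP in the gas phase, in enthalpy, above the separated molecules. Free energy comes next, and the saddle point stands at a 23.5 kcal/mol barrier at ωB97M-V/def2-TZVP//B3LYP-D3(BJ)/def2-SVP in the gas phase, in free energy (harmonic, 1 atm), above the separated molecules. Another treatment of the low modes brings us to a 23.8 kcal/mol barrier at ωB97M-V/def2-TZVP//B3LYP-D3(BJ)/def2-SVP in the gas phase, in free energy (low modes after Grimme, 1 atm), above the separated molecules. Then we change the standard state, and the harmonic treatment carries a 21.6 kcal/mol barrier at ωB97M-V/def2-TZVP//B3LYP-D3(BJ)/def2-SVP in the gas phase, in free energy (harmonic, 1 M), above the separated molecules. The low-mode treatment on that standard state carries a 21.9 kcal/mol barrier at ωB97M-V/def2-TZVP//B3LYP-D3(BJ)/def2-SVP in the gas phase, in free energy (low modes after Grimme, 1 M), above the separated molecules.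

Every number so far starts from the separated molecules. Two partners also offer the complex that they form, the minimum at the reactant end of the path. Starting from that minimum, the computed saddle point stands at a 14.5 kcal/mol barrier at ωB97M-V/def2-TZVP//B3LYP-D3(BJ)/def2-SVP in the gas phase, in electronic energy, above the complex of the two partners. In free energy, this starting point carries an 18.4 kcal/mol barrier at ωB97M-V/def2-TZVP//B3LYP-D3(BJ)/def2-SVP in the gas phase, in free energy (harmonic, 1 M), above the complex of the two partners.

How far apart do the two zeros lie with the method that supplies our geometries? Counted from the complex of the two partners the barrier in electronic energy at B3LYP-D3(BJ)/def2-SVP in the gas phase is 7.6 kcal/mol higher than counted from the separated molecules. One caution: in a basis of this size each partner borrows the other's basis functions once the two are close, which lowers the complex and the transition state by a few kcal/mol against the separated molecules (basis-set superposition).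

Where does the step lead, from one end of the path to the other?

The step shows a reaction energy of -24.3 kcal/mol at ωB97M-V/def2-TZVP//B3LYP-D3(BJ)/def2-SVP in the gas phase, in electronic energy, between the minima at the two ends of the path.

We also have a reaction energy of -15.4 kcal/mol at B3LYP-D3(BJ)/def2-SVP in the gas phase, in electronic energy, between the minima at the two ends of the path.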